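`CCCC[S:9][O:7][CH2:8][C:3]#[CH:5]`

A: Both molecules share one reacting chain: S9 is bonded to O7, O7 to the methylene C8, C8 to C3, and C3 is triple-bonded to the terminal C5. The propyl member is `[CH:5]#[C:3][CH2:8][O:7][S:9]CCCC` and the 3-(trifluoromethyl)phenyl member is `C#CCOSCc1cccc(C(F)(F)F)c1`.

B: Where does the change sit?

A: S9 carries a methylene in both. That methylene bears a propyl group in one member and a 3-(trifluoromethyl)phenyl ring in the other. The varied group stands one carbon away from S9, an atom that gains a bond.

B: And the step itself?

A: C5-S9 forms and C8-O7 breaks, with the reacting atoms in a ring of five atoms at the transition state. The propyl product is `[CH2:8]=[C:3]=[CH:5][S@@:9](=[O:7])CCCC`: O7 stays on S9, now double-bonded to it, and C5, C3 and C8 now make an allene.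

B: What would one expect from the structures alone?

A: The forecaster reasoned that S9 would attack as the nucleophilic end and take on positive character. It argued that anything enriching the sulfur in electrons should lower the barrier. A plain alkyl chain should leave the sulfur lone pairs at their most available. The ring with its trifluoromethyl group should drain electrons from S9 through the methylene. The intervening methylene should weaken that pull. The forecaster expected the propyl member to have the lower barrier. The forecaster guessed a figure for the gap as well.

B: And the calculation?

A: Energies are given in electronic energy at ωB97M-V/def2-TZVP//B3LYP-D3(BJ)/def2-SVP in the gas phase, unless something else is named, and a barrier is counted from the reactant at its lowest located minimum. The blind forecast that the propyl member would have the lower barrier holds: the barrier in electronic energy above the reactant at its lowest located minimum at ωB97M-V/def2-TZVP//B3LYP-D3(BJ)/def2-SVP in the gas phase for the 3-(trifluoromethyl)phenyl member, 24.2 kcal/mol, is higher than that for the propyl member, 22.5 kcal/mol. On the size of the gap, the blind forecast of 1.5 kcal/mol for the gap by which the propyl member would lie below the other, both barriers taken in electronic energy above the reactant at its lowest located minimum at ωB97M-V/def2-TZVP//B3LYP-D3(BJ)/def2-SVP in the gas phase, came out 0.2 kcal/mol too small, which counts as a hit.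

B: And the barriers side by side?

A: As computed, the barrier in electronic energy above the reactant at its lowest located minimum at ωB97M-V/def2-TZVP//B3LYP-D3(BJ)/def2-SVP in the gas phase of the propyl member lies 1.7 kcal/mol below that of the 3-(trifluoromethyl)phenyl member.

B: Now the transition states. What of C5-S9, the bond at S9?

A: In the optimised structures, C5-S9 at the transition state of the 3-(trifluoromethyl)phenyl member, 2.36 Å, is longer than that bond at the transition state of the propyl member, 2.28 Å.

B: And the bond that breaks, C8-O7, and the progress of both?

A: For that, the bond orders are of Wiberg's kind, in the IAO basis, at B3LYP-D3(BJ)/def2-SVP. The two members are about the same in the C8-O7 distance, the mean share of their change in bond order that the two forming and breaking bonds have made and the synchronicity, all at the transition state.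

B: And within each member?

A: C5-S9 and C8-O7 are about equally far along at the transition state of the propyl member, and at the transition state of the 3-(trifluoromethyl)phenyl member, C8-O7 and C5-S9 are about equally far along. The transition state is central in both members.

B: Where does the step end?

A: For the two products, the reaction energy in electronic energy between the separate, relaxed molecules of the two sides at ωB97M-V/def2-TZVP//B3LYP-D3(BJ)/def2-SVP in the gas phase for the 3-(trifluoromethyl)phenyl member, -4.9 kcal/mol, and that for the propyl member, -4.3 kcal/mol, are about the same.

B: What of the method used for the geometries?

A: There, the barrier in electronic energy above the reactant at its lowest located minimum at B3LYP-D3(BJ)/def2-SVP in the gas phase for the 3-(trifluoromethyl)phenyl member, 22.0 kcal/mol, and that for the propyl member, 21.7 kcal/mol, are about the same.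

B: Does the barrier go along with the C5-S9 distance at the transition state?

A: In this pair the lower barrier in electronic energy above the reactant at its lowest located minimum at ωB97M-V/def2-TZVP//B3LYP-D3(BJ)/def2-SVP in the gas phase goes with the shorter C5-S9 distance at the transition state.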